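Stand with me at the reactant end of the path, where every bond is still as drawn on the left of this scheme: `COC(=O)C[N+:1](=[CH2:9])[O-:2].FC[C:4]#[CH:5]>>COC(=O)C[N:1]1[CH2:9][C:4](CF)=[CH:5][O:2]1`. As drawn, from left to right, this step is a 1,3-dipolar cycloaddition of a nitrone to an alkyne.

Read the left-hand side with care. You have two molecules. In the first, N1 carries a formal positive charge and holds a double bond to the methylene carbon C9 and a single bond to O2, and O2 carries the formal negative charge. The third substituent on N1 is a methylene group that leads on to the methyl ester. In the second molecule, C4 and C5 share a triple bond. C5 is the terminal carbon with its hydrogen, and C4 bears the fluoromethyl group.

Now read the right-hand side. Two bonds form: C9-C4 and O2-C5. C9-N1 drops to a single bond, and C4-C5 is drawn as a double bond. N1 and O2 carry no formal charge there. The fluoromethyl group stays on C4, and the ester side chain stays on N1. The product as drawn holds a ring of five atoms.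

All of that you can read from the drawing. What you cannot read from it is where the transition state lies on the path, how high it stands, and how the two new bonds share out their change. For the path, energies are given in electronic energy at B3LYP-D3(BJ)/def2-SVP in the gas phase and a barrier is counted from the complex of the two partners, unless something else is named. For the bonds, bond orders are Wiberg bond orders in the IAO basis and charges are IAO charges.

Keep your eye on C9-C4 and O2-C5: the point at 3% of the stretch of the path in which the bonds change has an electronic energy at B3LYP-D3(BJ)/def2-SVP in the gas phase of 6.4 kcal/mol above the complex of the two partners, with 2.76 Å for C9-C4 (bond order 0.05), 2.47 Å for O2-C5 (0.07).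

Where does the transition state lie? The transition state is reached at 42% of the stretch of the path in which the bonds change.

How high is it? The calculation gives a 13.6 kcal/mol barrier at B3LYP-D3(BJ)/def2-SVP in the gas phase, in electronic energy, above the complex of the two partners. Right beside it stands a 15.8 kcal/mol barrier at ωB97M-V/def2-TZVP//B3LYP-D3(BJ)/def2-SVP in the gas phase, in electronic energy, above the complex of the two partners.

How far have the two forming bonds come at that point? The two forming bonds have made 30% of their change in bond order at the transition state, on average: by that measure (under 40% early, over 60% late) it is early; where it lies on the way, in per cent of the stretch, is another measure.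

Which of C9-C4 and O2-C5 has come further there? At the transition state, C9-C4 and O2-C5 are about equally far along.

And along the path, do these two bonds change together or one after the other? Along the path C9-C4 and O2-C5 change together. The path has a single stage.

Now look at C9-C4 and O2-C5 once more: the point at 99% of the stretch of the path in which the bonds change has an electronic energy at B3LYP-D3(BJ)/def2-SVP in the gas phase of 34.0 kcal/mol below the complex of the two partners, with 1.60 Å for C9-C4 (bond order 0.94), 1.45 Å for O2-C5 (0.99).

The path goes on beyond the point at 99% of that stretch: the energy there is still 11.5 kcal/mol above the minimum at the product end of the path. For the step as a whole you have a reaction energy of -45.5 kcal/mol at B3LYP-D3(BJ)/def2-SVP in the gas phase, in electronic energy, between the minima at the two ends of the path.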